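Let us start with the bonds, and you can follow them by the labels in `CC(=O)[CH:6]=[N+:1]=[N-:5].C/[CH:3]=[CH:8]/[N+](=O)[O-]>>CC(=O)[C@@H:6]1[N:1]=[N:5][C@H:8]([N+](=O)[O-])[C@H:3]1C`. Two new bonds appear: C6-C3 forms, and N5-C8 forms. Nothing is marked as breaking. Look at what surrounds them in the drawing. C6-N1 drops to a single bond, and C3-C8 drops to a single bond as well. N1 and N5 stay joined, and in the product they are drawn with a double bond between them.

Who are the two molecules? One is `CC(=O)[CH:6]=[N+:1]=[N-:5]`, where C6 carries the acetyl group and is linked through N1 to the terminal N5. Its partner is `C/[CH:3]=[CH:8]/[N+](=O)[O-]`, where C3 bears a methyl group and C8 bears the nitro group. Join C6 to C3 and N5 to C8, and what do you get? You get `CC(=O)[C@@H:6]1[N:1]=[N:5][C@H:8]([N+](=O)[O-])[C@H:3]1C`, whose ring, as drawn, counts five members: C6, N1, N5, C8 and C3. At the saddle point the reacting atoms likewise form a ring of five atoms, and the acetyl carbonyl group is s-trans to the reacting C6-N1 double bond beside it.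

Now, where do the geometries come from? The saddle point and the minima on both sides were optimised at B3LYP-D3(BJ)/def2-SVP in the gas phase. Each further level is a single point on those same structures.

So here are the open questions for you. How high is the barrier at the level of the geometries? What does each of the remaining four levels give for it? And by how much does each differ from the starting value?

A convention comes ahead of any energy: barriers are counted from the separated molecules; unless something else is named they are given in electronic energy, in the gas phase, at B3LYP-D3(BJ)/def2-SVP.

How high is the climb, then? For this cycloaddition, on the geometries optimised at B3LYP-D3(BJ)/def2-SVP, the saddle point's and those of the minima on both sides, the barrier in electronic energy above the separated molecules in the gas phase comes to 9.7 kcal/mol at B3LYP-D3(BJ)/def2-SVP, 17.5 kcal/mol at B3LYP/6-31G(d), 8.7 kcal/mol at PBE0-D3(BJ)/def2-SVP, 13.7 kcal/mol at ωB97M-V/def2-TZVP and 12.2 kcal/mol at ωB97X-D/def2-SVP.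

What about the energy of the reaction itself? The optimisation level yields a -22.8 kcal/mol reaction energy in electronic energy between the separate, relaxed molecules of the two sides at B3LYP-D3(BJ)/def2-SVP in the gas phase. Next in the list you find a -16.8 kcal/mol reaction energy in electronic energy between the separate, relaxed molecules of the two sides at B3LYP/6-31G(d)//B3LYP-D3(BJ)/def2-SVP in the gas phase. The third entry is a -30.7 kcal/mol reaction energy in electronic energy between the separate, relaxed molecules of the two sides at PBE0-D3(BJ)/def2-SVP//B3LYP-D3(BJ)/def2-SVP in the gas phase. After that stands a -29.2 kcal/mol reaction energy in electronic energy between the separate, relaxed molecules of the two sides at ωB97M-V/def2-TZVP//B3LYP-D3(BJ)/def2-SVP in the gas phase. The list closes with a -30.5 kcal/mol reaction energy in electronic energy between the separate, relaxed molecules of the two sides at ωB97X-D/def2-SVP//B3LYP-D3(BJ)/def2-SVP in the gas phase.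

Now turn to the shifts in the barrier, taken in the same order of levels. To begin, going from B3LYP-D3(BJ)/def2-SVP to B3LYP/6-31G(d)//B3LYP-D3(BJ)/def2-SVP, in electronic energy in the gas phase, raises the barrier, counted from the separated molecules, by 7.8 kcal/mol. Then, going from B3LYP-D3(BJ)/def2-SVP to PBE0-D3(BJ)/def2-SVP//B3LYP-D3(BJ)/def2-SVP, in electronic energy in the gas phase, moves the barrier, counted from the separated molecules, by 1.0 kcal/mol, which counts as about the same. For the fourth level, going from B3LYP-D3(BJ)/def2-SVP to ωB97M-V/def2-TZVP//B3LYP-D3(BJ)/def2-SVP, in electronic energy in the gas phase, raises the barrier, counted from the separated molecules, by 4.0 kcal/mol. And for the remaining one, going from B3LYP-D3(BJ)/def2-SVP to ωB97X-D/def2-SVP//B3LYP-D3(BJ)/def2-SVP, in electronic energy in the gas phase, raises the barrier, counted from the separated molecules, by 2.4 kcal/mol.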